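`C/[N+:3]([CH2-:9])=[CH:1]/C#N.CS[C:4]#[CH:2]`

A cyano group sits on C1 and a methylthio group on C4, the two carbons joined in `C/[N+:3]([CH2-:9])=[CH:1]/C#N.CS[C:4]#[CH:2]>>CS[C:4]1=[CH:2][CH2:9][N:3](C)[C@@H:1]1C#N`. As drawn, from left to right, this step is a 1,3-dipolar cycloaddition of an azomethine ylide to an alkyne. The azomethine ylide is a chain of three heavy atoms, C1, N3 and C9. Its middle atom, N3, carries the formal positive charge and a methyl group. C9 is a methylene end with the formal negative charge. C1 carries one hydrogen and the cyano group, and a double bond joins it to N3. The alkyne is a terminal one, with a triple bond between its two carbons: C2 bears one hydrogen, and C4 bears the sulfur of the methylthio group. The reacting atoms of the ylide are its two ends, C1 and C9, and those of the alkyne are C4 and C2. Two bonds form in this step. C1-C4 forms between the two carbons that carry the substituents, and C9-C2 forms between the methylene end and the hydrogen-bearing alkyne carbon. C4-C2 drops from a triple to a double bond. New in the product is a five-membered ring of C1, C4, C2, C9 and N3, with C4-C2 as its one double bond, and the formal charges are gone. N3 is now a neutral amine nitrogen with three single bonds and its methyl group. C1 is a stereocentre bearing hydrogen and the cyano group, C4 is an alkene carbon bearing the methylthio group, and C2 keeps its one hydrogen. The geometries come from B3LYP-D3(BJ)/def2-SVP; the barriers, electronic energies in the gas phase, count from the complex of the two partners. The two molecules first bind to a complex that lies 6.6 kcal/mol below them at B3LYP-D3(BJ)/def2-SVP; the saddle point lies above that complex and 2.0 kcal/mol below the separated molecules: hence the barriers here count from the complex. The depth of the complex is no sharp number here: in a double-zeta basis close partners borrow each other's basis functions, and that lowers both the complex and the transition state by a few kcal/mol against the separated molecules. This step's barrier reads 4.6 kcal/mol at B3LYP-D3(BJ)/def2-SVP and 5.6 kcal/mol at B3LYP-D3(BJ)/def2-TZVP, a move by +1.0 kcal/mol. Its class, 137 steps computed alike, has a median of +0.9 kcal/mol for that change, with eight of ten from +0.2 kcal/mol to +1.4 kcal/mol: this step lies inside that span. The barrier at B3LYP-D3(BJ)/def2-SVP with the class's median added came within 0.7 kcal/mol of the barrier at B3LYP-D3(BJ)/def2-TZVP in eight of ten or more of these steps: allow for as much on a next step of the class. On this step itself 4.6 kcal/mol with the median added gives 5.5 kcal/mol, 0.1 kcal/mol from the 5.6 kcal/mol at B3LYP-D3(BJ)/def2-TZVP: within that allowance; with nothing added the two barriers lie 1.0 kcal/mol apart; this step is itself among the 137 steps counted.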